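Two bonds have to break and none has to form in `CC(=O)OCc1cccc(-[n:9]2[n:7][c:8](C)[o:2][c:1]2=O)c1>>CC(=O)OCc1cccc([N-:9][N+:7]#[C:8]C)c1.O=[C:1]=[O:2]`: C8-O2 and N9-C1. The starting molecule is a neutral five-membered ring. Going round it, the atoms run N9, N7, C8, O2, C1, and C1 closes back onto N9. Two of these ring atoms, N7 and O2, carry no group. C1 carries a carbonyl oxygen outside the ring. C8 carries a methyl group. N9 carries a benzene ring, and that benzene ring has a second substituent, a methylene group bearing an acetate ester, in the meta position to N9. Cutting the ring at those two places takes out C1, O2 and the carbonyl oxygen as one unit, carbon dioxide, in which C1-O2 rises to a double bond. What remains is an open, neutral molecule built on the chain of N9, N7 and C8. In it, C8-N7 is a triple bond, N7 bears a positive formal charge and N9 bears a negative formal charge.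

33 reactions that we have computed ourselves make up a card (the numbers of one class's reactions, counted together) of this reaction's class: each is, as drawn, a loss of carbon dioxide from a 1,3,4-oxadiazol-2(3H)-one to a nitrile imine; all of them start from a 1,3,4-oxadiazol-2(3H)-one with a methyl, phenyl or pentafluorophenyl group at position 5 and a carbon-bound group on the nitrogen at position 3. A barrier counts from the minimum at the reactant end of the path; all energies are electronic, at ωB97M-V/def2-TZVP//B3LYP-D3(BJ)/def2-SVP in the gas phase. On the card the middle eight tenths of the barriers run from 57.3 kcal/mol to 60.1 kcal/mol, around a median of 59.2 kcal/mol. Estimating each member by the median of all the others gives a mean absolute error of 0.9 kcal/mol, and 88% of the members come out within two kcal/mol. Estimated from the other members alone, this reaction's barrier is 59.2 kcal/mol. Calculated, this reaction's barrier is 58.9 kcal/mol. Against the card's middle eight tenths this barrier lies inside the span. 0.3 kcal/mol too high: so the estimate came out, a miss smaller than the card's mean error of 0.9 kcal/mol. At the saddle point, C8-O2 spans 2.27 Å to 2.46 Å over the card's middle eight tenths, is estimated at 2.30 Å and calculated at 2.32 Å; N9-C1 spans 1.66 Å to 1.78 Å over the card's middle eight tenths, is estimated at 1.76 Å and calculated at 1.75 Å.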